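Here is the step: `[Rh+2:3]<-1<-2<-3<-4([O:5]C(C(C)(C)C)=[O:4])(<-[c]5(C)[c]4(C)[c]1(C)[c]2([c-]53C)C)<-[n:2]1c2ncnc(c2nc(c1-c1[cH:1]cccc1)-c1ccccc1)NCC>>[Rh+2:3]<-1<-2<-3<-45(<-[c]6(C)[c]4([c]1(C)[c]2(C)[c-]36C)C)(<-[O:5]=C(C(C)(C)C)[OH:4])<-[n:2]1c(-c2cccc[c:1]25)c(-c2ccccc2)nc2c(NCC)ncnc21`. Begin at the ethylamino tail, whose nitrogen sits on a carbon of a pteridine core. Walk across the fused rings to the ring carbon that carries a phenyl group, then on to its neighbour, which carries a second aryl ring with C1 at an ortho position, and H1 still on C1. Next to that carbon lies the ring nitrogen N2, and N2 gives its electrons to the metal. At the start Rh3 bears pentamethylcyclopentadienyl and pivalate. O5 is the pivalate oxygen on Rh3, and O4 is its partner. The source of both geometries and energies is OrbMol v2 (a neural network potential). At the start C1 is within reach of Rh3, a contact that is not drawn. In the drawing Rh3-C1 and H1-O4 form while C1-H1 breaks. As drawn, the step is a metalation of an aromatic carbon by rhodium, with the proton passed to a bound carboxylate. The start is the form with one arm of the carboxylate free, and the cost of getting there from the chelate is left out.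

The forecaster saw the drawing, the type of step and a note on the start, and no number. The forecaster reasoned that the cationic metal, short of a closed shell, pulled C1 into an arene-like contact that pre-organised the start and deepened the minimum, leaving mainly a proton transfer from an activated carbon to O4. The forecaster took the electron-rich pivalate as a good base and the cationic metal as an acidifier of C1-H1, and both pointed to a modest barrier. Against that, the forecaster noted that the aryl ring still had to rotate toward the plane of the heterocycle to complete the metallacycle, pressing against the neighbouring phenyl and the bulky ring ligand. For the end, the forecaster weighed a strong rhodium-aryl bond and an oxygen-hydrogen bond against the lost carbon-hydrogen bond and a rhodium-oxygen bond mistakenly counted as lost (the drawing keeps Rh3-O5 as a dative bond), let the chelate gain roughly cancel the supposedly lost carboxylate hold and the added strain, and expected a slightly uphill result. The saddle point, in the forecaster's view, was a fairly central proton transfer, with Rh3-C1 only slightly longer than a final metal-aryl bond and C1-H1 clearly stretched.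

Now the calculation. OrbMol v2 imitates ωB97M-V/def2-TZVPD; a small network trained at that level on similar steps corrected the electronic energies. The whole carries one positive charge in all, with no counterion. The zero is the first minimum, with gas-phase electronic energy. The step has to clear a barrier that comes to 9.1 kcal/mol. One initial conformer underlies the barrier. The guess of 13.0 kcal/mol for the barrier was 3.9 kcal/mol too high. The end lies 4.3 kcal/mol below the start, and the energy ledger also lists 13.4 kcal/mol for the reverse step. The forecast of 3.0 kcal/mol for end minus start was 7.3 kcal/mol too high.

On to the geometry, starting with the new metal-carbon bond. At the top of the barrier Rh3-C1 stands at 2.23 Å; it is 2.64 Å in the starting form and 2.04 Å in the final form. The guess for Rh3-C1 at the transition state, 2.18 Å, was 0.05 Å too short. Then follow the proton. C1-H1 goes from 1.09 Å in the starting form to 1.35 Å at the top of the barrier. The guess for C1-H1 in the transition state, 1.34 Å, came out 0.01 Å too short. H1-O4 passes from 1.30 Å at the top of the barrier to 0.98 Å in the final form. At the top of the barrier the angle C1-H1-O4 comes to 163°. Keep an eye on the carboxylate too: Rh3-O5 runs from 2.05 Å in the starting form to 2.10 Å at the top of the barrier and to 2.17 Å in the final form. The angle O5-Rh3-C1 is 100° at the top of the barrier, and the angle N2-Rh3-C1 moves from 76° at the top of the barrier to 78° in the final form. Last note for the margin: zero-point energy is not part of the electronic energies, and a hydrogen moves in this step.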